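`CC(C)[C@H](NS(=O)([N:4]1[CH2:1][CH2:5][CH:6]([O:2]c2ncc(cc2)Cl)[CH2:3][CH2:7]1)=O)C(NO)=O`

Look first at the ring C1-C5-C6-C3-C7-N4, the part that moves in this molecule: `CC(C)[C@H](NS(=O)([N:4]1[CH2:1][CH2:5][CH:6]([O:2]c2ncc(cc2)Cl)[CH2:3][CH2:7]1)=O)C(NO)=O`. Everything else hangs from that ring: N4 carries the sulfonyl group, which leads to a chain ending in a hydroxamic acid, and C6 carries O2, which leads to a chloropyridine. What happens to this ring? What happens here is a piperidine ring leaving its chair. Where do you start? The chair is the one in which O2 on C6 is axial. Where do you go from there? From the chair the ring passes to a twist-boat. And what supplied the figures you are about to see? The origin of the geometries and energies is OrbMol v2 (a neural network potential).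

The forecaster, given only the drawing and the motion, reasoned that the sulfonyl group on N4 withdrew electrons strongly, flattened N4 and delocalised its lone pair, which left the ring softer around N4 than a plain carbocycle. Torsions about C1-N4 and C7-N4, the forecaster judged, cost less than carbon–carbon torsions, as the nitrogen had no axial hydrogen and little pyramidal resistance, and the barrier was expected to fall a little below that of the parent all-carbon ring. The forecaster took the axial O2 on C6 to strain the starting chair only slightly, as oxygen was compact and the pyridyl group could turn away. Leaving the chair, the forecaster reasoned, released part of the gauche contacts with the axial hydrogens on C1 and C7, which lowered both the barrier and the end point somewhat. Through-space interplay between the polar carbon–oxygen bond and the sulfonyl group was judged minor, and the hydroxamic acid chain was cast as a spectator as long as it kept its internal hydrogen bonds. Finally, the forecaster pictured the saddle as a half-chair-like form with eclipsing along the carbon side, and placed the twist-boat some way above the start.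

Now test that reasoning against the calculation. Gas-phase electronic energy is meant, measured from the starting form. What must you climb? The ring has to cross a 10.6 kcal/mol barrier. The path was followed from one initial conformer. The guess of 9.3 kcal/mol for the barrier ended up 1.3 kcal/mol too low. And the end point? Counted from the start, the final form is 5.8 kcal/mol higher. On the end minus the start the forecaster said 4.6 kcal/mol, which is 1.2 kcal/mol too low. The ring then faces a return barrier of 4.8 kcal/mol. What does N4 do on the way? The sum of the three bond angles at N4 reads 343° in the transition structure, against about 350° in the chair and about 350° in the twist-boat. And the ring as a whole? The total pucker of the ring goes from 0.54 Å in the chair to 0.55 Å at the saddle point and to 0.76 Å in the twist-boat. Whose energies do these figures stand in for? The potential mimics ωB97M-V/def2-TZVPD. And where does the path end? The inverted chair lies beyond this step and was not computed. A chair with an axial group need not be the lower of the ring's two chairs.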